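`C[C:3]#[N+:8][S-:6].CC(C)N(C)[C:1]#[N:4]>>CC(C)N(C)[c:1]1[s:6][n:8][c:3](C)[n:4]1`

`C[C:3]#[N+:8][S-:6].CN(c1ccccc1)[C:1]#[N:4]>>CN(c1ccccc1)[c:1]1[s:6][n:8][c:3](C)[n:4]1`

The two reactions shown share their class: either one, taken from left to right as drawn, is a 1,3-dipolar cycloaddition of a nitrile sulfide to a cyano group.

Both reactions start from the same nitrile sulfide, `C[C:3]#[N+:8][S-:6]`: a methyl group on C3, which is triple-bonded to N8, and S6 on N8, with a formal plus charge on N8 and a formal minus charge on S6. The partner on the left-hand side also has the same working end in both reactions, a cyano group with C1 triple-bonded to N4. That cyano group hangs on a nitrogen that carries a methyl group as well. The partner is `CC(C)N(C)[C:1]#[N:4]` in the isopropyl member and `CN([C:1]#[N:4])c1ccccc1` in the phenyl member. The right-hand side holds one uncharged molecule, `C[c:3]1[n:8][s:6][c:1](N(C)C(C)C)[n:4]1` in the isopropyl member and `C[c:3]1[n:8][s:6][c:1](N(C)c2ccccc2)[n:4]1` in the phenyl member, each built on a five-membered ring. The ring runs C1, S6, N8, C3, N4 and back to C1. In both members C3-N4 forms and S6-C1 forms. The triple bonds between C3 and N8 and between C1 and N4 are gone, and each of these two atom pairs remains bonded within the ring. The one group changed from member to member is the isopropyl or phenyl group. On both sides it stands on the nitrogen bonded to C1, with that nitrogen between the group and C1.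

The structures of reactants and products were optimised once, in the gas phase, and both media use them; neither the kind of energy nor the level changes: each number is an electronic reaction energy at B3LYP-D3(BJ)/def2-SVP; lower means further towards the negative; at 1.0 kcal/mol or less apart, two reaction energies are too close to call; right-hand side less left-hand side, taken between the separate, relaxed molecules of the two sides: that is either member's reaction energy. In the gas phase the isopropyl member shows a reaction energy of -59.7 kcal/mol, the phenyl member one of -58.1 kcal/mol; the difference comes to 1.6 kcal/mol, and the lower value belongs to the isopropyl member. In a conductor-like polarizable continuum model of toluene, -55.8 kcal/mol is computed as the reaction energy of the isopropyl member, -54.1 kcal/mol as that of the phenyl member; the isopropyl member's reaction energy is the lower of the two, by 1.7 kcal/mol. The phenyl member's reaction energy less the isopropyl member's equals the energy of an exchange on paper, in which the phenyl member's reaction runs forwards and the isopropyl member's backwards. The shifts from the gas phase to the conductor-like model of toluene are +3.9 kcal/mol (the isopropyl member) and +4.0 kcal/mol (the phenyl member); the difference reads +1.6 kcal/mol in the gas phase and +1.7 kcal/mol in the conductor-like model of toluene and so changes by 0.1 kcal/mol. From 30 reactions of this class 40 pairs were formed and counted: a reaction energy shifts by 2.3 kcal/mol in the median, a difference by 0.7 kcal/mol (sizes only); eight in ten differences change by 1.6 kcal/mol at most; ranking is possible in the gas phase for 32 pairs: in the conductor-like model of toluene the ranking comes out the same in 30, opposite in none, too close to call in 2; this pair was itself counted. On a further pair from this class, take the difference in the conductor-like model of toluene to be its value in the gas phase: within 1.6 kcal/mol of that value eight times out of ten; the ranking is kept in 30 of 32 ranked pairs; the 0.7 kcal/mol of a difference compares with 2.3 kcal/mol for a reaction energy on its own: at least double; what is measured is the change of medium, not the error of the continuum model. This pair: a change of 0.1 kcal/mol in the difference, within the 1.6 kcal/mol that covers eight pairs in ten; in the gas phase as in the conductor-like model of toluene, the lower reaction energy belongs to the isopropyl member.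

How often such an estimate holds was counted on some computed cases of the class; for further cases it may hold less often.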